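What can be read off the drawn structures alone? One partner, `[O:3]=[C:5](O)O`, has a carbonyl carbon, C5, that carries two hydroxyl groups and the doubly bonded oxygen O3. The other, `O[C:1]1([OH:9])C[CH2:8]1`, is a ring of three carbons in which C1 bears two hydroxyl groups; one of them is O9 with its hydrogen H9, and the methylene carbon C8 is a ring neighbour of C1. The product `[O:9]=[C:1](O)C[CH2:8][C:5](O)(O)[OH:3]` is an open chain. To get there, C5-C8 forms and O3-H9 forms, while C8-C1 breaks and O9-H9 breaks. In the drawings C1-O9 rises to a double bond and C5-O3 drops to a single bond. The reacting atoms C8, C1, O9, H9, O3 and C5 make up a ring of six atoms at the transition state.

What would one expect without any number? The forecaster reasoned that a carbon of a neutral ring is a reluctant attacker. It reasoned that C5 is a reluctant target because its two hydroxyl groups feed electrons into it. The forecaster concluded that the barrier should be large for such a neutral partner pair, though it expected the opening of the small ring to take something off. The forecaster thought that a carbon with three hydroxyl groups offers no special gain, so it expected a late transition state. The forecaster pictured the carbon atoms moving first, and it expected C5-C8 to change before O3-H9. The hydrogen shift would then be a trailing second stage of a path through a single transition state.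

Before any of this is tested, it has to be known what the quantities mean: charges are IAO charges and bond orders are Wiberg bond orders in the IAO basis. The energies need their convention as well: energies are given in electronic energy at B3LYP-D3(BJ)/def2-SVP in the gas phase, unless something else is named, and a barrier is counted from the complex of the two partners.

Where do the atoms stand at the reactant end of the bond changes? The things to look at are the gap between the two carbons that are to join and the position of H9 between its two oxygens: 2% into the stretch of the path in which the bonds change, the electronic energy at B3LYP-D3(BJ)/def2-SVP in the gas phase stands at 22.1 kcal/mol above the complex of the two partners; C5-C8 is 2.53 Å long (bond order 0.03), O3-H9 is 1.56 Å long (0.14), C8-C1 is 1.60 Å long (0.89), O9-H9 is 0.98 Å long (0.72).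

What needs checking next is the top of the path, with the same four bonds and the place of H9 in view. There, 44% into that stretch the energy stands at 48.7 kcal/mol; C5-C8 is 2.29 Å long (bond order 0.31), O3-H9 is 1.12 Å long (0.52), C8-C1 is 1.93 Å long (0.45), O9-H9 is 1.28 Å long (0.34). On the location of that summit, the blind forecast that the transition state would be late does not hold: judged by how far the bond changes have come, the transition state is central.

How does the hydrogen travel between its oxygens? In the calculation, along the path O9-H9 and O3-H9 change together. As to the sequence, the blind forecast that C5-C8 would change before O3-H9 along the path has the numbers leaning against it: they put O3-H9 ahead, though not by enough on every measure for a firm call. The forecast that the path would run in two stages does not hold: the path runs in one stage.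

How high is the climb, then? The path's own summit corresponds to a 48.7 kcal/mol barrier in electronic energy above the complex of the two partners at B3LYP-D3(BJ)/def2-SVP in the gas phase. A second level on the same geometries yields a 52.6 kcal/mol barrier in electronic energy above the complex of the two partners at ωB97M-V/def2-TZVP//B3LYP-D3(BJ)/def2-SVP in the gas phase. Concerning the height, the blind forecast of 40.0 kcal/mol for the barrier in electronic energy above the complex of the two partners at B3LYP-D3(BJ)/def2-SVP in the gas phase lies 8.7 kcal/mol under the calculated value.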